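A: The problem: `C/[C:10](=[CH:1]/[NH2:3])[CH:7]([NH2:4])[CH2:8]C>>[H]/[N:3]=[CH:1]/[C:10](C)=[CH:7]\[NH2:4].C[CH3:8]` splits the reactant into an imine-bearing product and ethane. How high is the barrier above the reactant, and where does the transition state lie between the two sides?

The energies are electronic energies at B3LYP-D3/TZVP in the gas phase, each side as the set optimised it, each molecule on its own: the energies and the saddle point come from the RGD1 data set, which assigned the saddle point to this reaction with a trained classifier and reports no path followed from it at a DFT level. Ours are the bond orders (Wiberg, IAO basis) and the IAO charges, at B3LYP-D3(BJ)/def2-SVP on the set's geometries.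

B: Read the structures. Which bonds change?

A: In the reactant H3 sits on N3, and C8 is bonded to C7. In the products the former H3 sits on C8. So C8-H3 forms, while N3-H3 breaks and C7-C8 breaks. N3-C1 rises to a double bond, C10-C1 drops to a single bond, and C7-C10 rises to a double bond.

B: What kind of transition state is that?

A: The reacting atoms N3, C1, C10, C7, C8 and H3 form a ring of six atoms.

B: How far has each of the three forming and breaking bonds come at the saddle point?

A: The computed bond orders say that C7-C8 has made 69% of its change in bond order at the transition state, whereas N3-H3 has made 35% of its change in bond order. For the new bond, C8-H3 has made 32% of its change in bond order.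

B: And the geometry?

A: The optimised saddle point shows 1.57 Å for C8-H3 and 1.18 Å for N3-H3 and 2.51 Å for C7-C8.

B: Where does that place it overall?

A: On average the three forming and breaking bonds stand at 45% of their change in bond order, and the saddle point is central.

B: How high is the climb?

A: The calculation finds a 58.7 kcal/mol barrier above the reactant.

B: And the balance between the two sides?

A: It comes out as a 9.5 kcal/mol reaction energy.

B: The way back?

A: That direction has a 49.3 kcal/mol reverse barrier above the separate products.

The answer: a barrier of 58.7 kcal/mol above the reactant at B3LYP-D3/TZVP; a central transition state.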